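Start where nothing has yet changed. On one side stands `CC[S-:5]`, an ethyl chain that ends in a sulfur atom with a formal negative charge, S5. On the other stands `[CH3:3][F:2]`, a methyl carbon, C3, whose only heavy neighbour is the fluorine F2. The products are `CC[S:5][CH3:3]` and `[F-:2]`. Reading the two sides against each other leaves a short list of events. S5-C3 forms. C3-F2 breaks. The negative charge, drawn on sulfur at the start, is drawn on fluorine at the end. The ethyl group is the same on both sides, and so are the three hydrogens on C3.

That is all the drawing tells, and a sceptic has to ask what it leaves open. How high is the top of the path? Where on the path does that top lie? How do the two bonds stand at a given point between the ends? Does the path have one stage or several? And where does the energy stand once the new bond is made?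

None of these can be asked sensibly until the terms are fixed. What does a bond order mean in what follows? Here bond orders are Wiberg bond orders in the IAO basis. And what does an energy refer to? The convention is this: unless something else is named, an energy here is an electronic energy at B3LYP-D3(BJ)/ma-def2-SVP (with p functions on hydrogen) in a conductor-like polarizable continuum model of acetonitrile, and a barrier is counted from the complex of the two partners; the geometries were optimised in that medium too.

Now move into the stretch and stop at a point on the way to the top. What must be known there is the distance from sulfur to carbon, the length of the bond to fluorine, and the price paid. The computed path shows that at 23% of the stretch of the path in which the bonds change the electronic energy at B3LYP-D3(BJ)/ma-def2-SVP (with p functions on hydrogen) in a conductor-like polarizable continuum model of acetonitrile is 8.5 kcal/mol above the complex of the two partners, with S5-C3 at 2.75 Å (bond order 0.13), C3-F2 at 1.52 Å (0.74).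

The next thing to ask about is the top itself. As to its position, the transition state lies at 50% of the stretch of the path in which the bonds change. Its height comes out as a barrier in electronic energy above the complex of the two partners at B3LYP-D3(BJ)/ma-def2-SVP (with p functions on hydrogen) in a conductor-like polarizable continuum model of acetonitrile that comes to 17.6 kcal/mol. A single method is one witness only, and a second one on the same geometry yields a barrier in electronic energy above the complex of the two partners at ωB97M-V/def2-TZVP//B3LYP-D3(BJ)/ma-def2-SVP (with p functions on hydrogen) in a conductor-like polarizable continuum model of acetonitrile that comes to 22.4 kcal/mol.

Is the position along the path also the position in terms of the bonds? On that count, judged by how far the bond changes have come, the transition state is central. For each bond one can ask where its own midpoint of change lies: S5-C3 is half changed at 53% of the stretch of the path in which the bonds change, and C3-F2 is half changed at 49% of that stretch. As for the number of stages, along the path the bonds change in one stage.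

What remains is the product end. There the things to inspect are whether sulfur and carbon stand at bonding distance, what is left between carbon and fluorine, and on which side of the starting complex the energy lies. The calculation finds that at 99% of the stretch of the path in which the bonds change the electronic energy at B3LYP-D3(BJ)/ma-def2-SVP (with p functions on hydrogen) in a conductor-like polarizable continuum model of acetonitrile is 6.8 kcal/mol below the complex of the two partners, with S5-C3 at 1.96 Å (bond order 0.96), C3-F2 at 2.40 Å (0.04).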